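In the cyclic ketone `CC(C)(C)[C:6]1=[C:4](C)[CH2:3][C:7](=[O:1])[CH2:9]1`, a tert-butyl group sits on C6 and a methyl group on C4, the two carbons of the ring's double bond. C3 and C9 each bear two hydrogens, and these two methylene carbons flank the carbonyl carbon C7, which holds O1. Going round, the ring has five atoms: C7, C3, C4, C6 and C9.

The reaction as drawn is `CC(C)(C)[C:6]1=[C:4](C)[CH2:3][C:7](=[O:1])[CH2:9]1>>CC(C)(C)[C:6]([C:4](C)=[CH2:3])=[CH2:9].[C-:7]#[O+:1]`.

The step drawn here, read from left to right, is a cheletropic loss of carbon monoxide from a cyclic ketone to a diene.

What is lost from the ring? C7 and O1 become carbon monoxide, `[C-:7]#[O+:1]`. Two bonds break for this, C9-C7 and C3-C7, and these are the two ring bonds of the carbonyl carbon. C7-O1, a double bond in the ketone, rises to a triple bond, and the drawing now gives C7 a formal negative charge and O1 a formal positive charge.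

How are the atoms shared out? The ketone's ten carbons divide into nine in the diene and one in carbon monoxide. Every hydrogen stays on its carbon, and no bond forms between two atoms that were unbonded in the ketone.

What becomes of the four ring carbons that remain? They are now an open chain, the backbone of the diene `[CH2:3]=[C:4](C)[C:6](=[CH2:9])C(C)(C)C`. C4-C3 rises to a double bond, C9-C6 rises to a double bond, and C6-C4 drops to a single bond. C3 and C9 are now the methylene ends of this chain, and the two carbons between them bear the methyl group on C4 and the tert-butyl group on C6.

Both barriers count from the reactant at its lowest located minimum, at B3LYP-D3(BJ)/def2-SVP, with geometries and harmonic frequencies of that level, as an ideal gas at 298.15 K and 1 atm; in this class one molecule passes through the saddle point.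

From electronic to Gibbs free energy a barrier adds three changes: zero-point energy, thermal enthalpy, and entropy times minus the temperature.

58.2 kcal/mol in electronic energy, 56.3 kcal/mol in free energy: a correction of -1.9 kcal/mol.

By itself the entropy term is -0.2 kcal/mol: on one molecule's way to the saddle point, translation and nearly all rotation stay as they were.

383 reactions of the class are counted: their median correction is -3.0 kcal/mol, and four of five run from -3.6 kcal/mol to -2.4 kcal/mol; here it lies over that range.

For a further reaction of the class: its electronic barrier less 3.0 kcal/mol, margin 0.6 kcal/mol: enough in at least four of five counted reactions.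

Here: 55.2 kcal/mol with the median correction, 56.3 kcal/mol by the calculation: 1.1 kcal/mol apart, outside the margin.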